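In `CC(C)(C)/[CH:1]=[CH:5]/C(=[OH+])[C:2](C)=[CH2:3]>>CC(C)(C)[C@H:1]1[CH2:3][C+:2](C)C(O)=[CH:5]1`, the bond to be made is C3-C1, while C3-C2 and C5-C1 each drop to a single bond. As drawn, from left to right, this step is a Nazarov cyclisation. The reactant is a cation: a ketone protonated at oxygen, with the formal positive charge drawn on that oxygen. The oxygen-bearing carbon carries two alkenyl arms. In one arm, C5 is attached directly to the oxygen-bearing carbon and is doubly bonded to C1. Both of these atoms are methine carbons, C1 carries a tert-butyl group, and the double bond between them is drawn trans. In the other arm, C2 is attached to the oxygen-bearing carbon, carries a methyl group and is doubly bonded to C3, a methylene end. The reactant therefore holds a chain of five carbons: C1, C5, the oxygen-bearing carbon, C2 and C3. C1 and C3 stand at its two ends, and C3-C1 closes a ring between them. The product is also a cation, and its new feature is a five-membered carbocycle. In this ring, C3 is a methylene group joined to both C1 and C2. C1 bears the tert-butyl group and one hydrogen, and it is a stereocentre drawn with a defined configuration. C2 bears the methyl group and the formal positive charge. The oxygen is now a neutral hydroxyl group, and the carbon that carries it is doubly bonded to C5, which bears one hydrogen. B3LYP-D3(BJ)/def2-SVP, gas phase, for energies, geometries and harmonic frequencies alike; in this class one molecule passes through the saddle point, and both barriers count from the reactant at its lowest located minimum. Zero-point energy is what a molecule's vibrations keep at absolute zero; a barrier takes in its change from starting point to saddle point. 17.2 kcal/mol in electronic energy, 16.2 kcal/mol with zero-point energy: a correction of -1.0 kcal/mol. Four in five of 133 counted reactions of the class show a correction from -1.0 kcal/mol to -0.5 kcal/mol, median -0.8 kcal/mol. A margin of 0.3 kcal/mol around the electronic barrier less 0.8 kcal/mol took in at least four in five of these reactions: keep it for a further reaction. 17.2 kcal/mol less 0.8 kcal/mol leaves 16.4 kcal/mol; computed: 16.2 kcal/mol; the gap, 0.2 kcal/mol, lies inside the margin.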